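We have two molecules on the board, and before any number we read them as drawn. The first is `c1ccc(S/[CH:8]=[CH:6]/[CH:1]=[CH2:4])cc1`, a chain of four carbons, C8, C6, C1 and C4, with a double bond between C8 and C6 and another between C1 and C4. The phenylthio group sits on C8 through its sulfur, and C4 is a bare methylene end. The second is `O=[N+]([O-])[C:7]#[C:2]C(F)(F)F`, with a triple bond between C7 and C2. The nitro group sits on C7 and the trifluoromethyl group sits on C2. So each end of the alkyne carries a group of its own, while only one end of the diene does.

Both ends of the chain have to find a partner on the triple bond, and we can draw that in two ways. On the meta path C4 bonds to C7 and C8 bonds to C2: `c1ccc(S/[CH:8]=[CH:6]/[CH:1]=[CH2:4])cc1.O=[N+]([O-])[C:7]#[C:2]C(F)(F)F>>O=[N+]([O-])[C:7]1=[C:2](C(F)(F)F)[C@H:8](Sc2ccccc2)[CH:6]=[CH:1][CH2:4]1`. On the ortho path C4 bonds to C2 and C8 bonds to C7: `c1ccc(S/[CH:8]=[CH:6]/[CH:1]=[CH2:4])cc1.O=[N+]([O-])[C:7]#[C:2]C(F)(F)F>>O=[N+]([O-])[C:7]1=[C:2](C(F)(F)F)[CH2:4][CH:1]=[CH:6][C@H:8]1Sc1ccccc1`. Each product has a ring of six atoms. On both paths C1-C6 rises to a double bond, C4-C1 and C6-C8 drop to a single bond, and C2-C7 drops from a triple to a double bond. What differs is the neighbour of the sulfur-bearing carbon: in the meta product C8 sits next to C2 with its trifluoromethyl group, and in the ortho product C8 sits next to C7 with its nitro group.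

What should we expect from the structures alone? The forecaster reasoned that the sulfur on C8 would make the far terminus C4 the most nucleophilic carbon. It reasoned that the nitro group would activate the carbon beta to itself, and that this carbon, C2, would be the most electrophilic site of the alkyne. It thought that the trifluoromethyl group would only blunt that preference. The meta path would then pair C4 with the less electrophilic C7. The forecaster expected that the ortho path would have the lower barrier. The forecaster judged that the two acceptors would partly work against each other, and it expected that the gap would stay moderate.

Now the barriers. The level is ωB97M-V/def2-TZVP//B3LYP-D3(BJ)/def2-SVP in the gas phase, the energies are given in electronic energy and a barrier is counted from the separated molecules, unless something else is named. For the two paths, the blind forecast that the ortho path would have the lower barrier holds: the barrier in electronic energy above the separated molecules at ωB97M-V/def2-TZVP//B3LYP-D3(BJ)/def2-SVP in the gas phase on the meta path, 8.3 kcal/mol, is higher than that on the ortho path, 7.0 kcal/mol. The size of the gap next: the blind forecast of 2.5 kcal/mol for the gap by which the ortho path would lie below the other, both barriers taken in electronic energy above the separated molecules at ωB97M-V/def2-TZVP//B3LYP-D3(BJ)/def2-SVP in the gas phase, came out 1.2 kcal/mol too large, which counts as a hit. The ortho path is favoured over the meta path, of the paths computed, and the barrier in electronic energy above the separated molecules at ωB97M-V/def2-TZVP//B3LYP-D3(BJ)/def2-SVP in the gas phase of the ortho path lies 1.3 kcal/mol below that of the meta path.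

We walk each path to its saddle point, where the reacting atoms form a ring of six atoms on both paths. We take the meta path to begin with. Its saddle point shows lengths of 2.21 Å for C4-C7 and 2.72 Å for C8-C2 at the meta transition state. Beside it we draw the ortho saddle point, which shows lengths of 2.21 Å for C4-C2 and 2.97 Å for C8-C7 at the ortho transition state.

How far have the forming bonds come? We need a measure for that, and by bond order is meant the Wiberg bond order in the IAO basis, at B3LYP-D3(BJ)/def2-SVP. The mean share of their change in bond order that the two forming bonds have made at the meta transition state, 20%, and that at the ortho transition state, 17%, are about the same. As for the place along the path, the transition state is early in both paths.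

How evenly do the two forming bonds share the work? The synchronicity at the meta transition state, 0.63, is larger than that at the ortho transition state, 0.35. For the ortho pair, C4-C2 is further along than C8-C7 at the ortho transition state.

What about the two products, with their groups in different places on the ring? Here the reaction energy in electronic energy between the separate, relaxed molecules of the two sides at ωB97M-V/def2-TZVP//B3LYP-D3(BJ)/def2-SVP in the gas phase on the meta path, -87.8 kcal/mol, and that on the ortho path, -88.1 kcal/mol, are about the same. To end, we look at the barriers from the method that gave us the geometries: the barrier in electronic energy above the separated molecules at B3LYP-D3(BJ)/def2-SVP in the gas phase on the meta path, 0.9 kcal/mol, is higher than that on the ortho path, -3.0 kcal/mol.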